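What could the forecaster see, and what could it not? It had the drawn structures, the bonds that change, the level and the medium, and it saw no number of the calculation. Before it stood the reaction `C1CC1[C:3]([CH:2]=[CH2:8])=[CH2:7].O=C[C:5](F)=[CH2:6]>>O=C[C@@:5]1(F)[CH2:8][CH:2]=[C:3](C2CC2)[CH2:7][CH2:6]1`.

As drawn, from left to right, this step is a Diels-Alder reaction.

Partner A is `[CH2:8]=[CH:2][C:3](=[CH2:7])C1CC1`, which bears C2, C3, C7 and C8, and partner B is `[CH2:6]=[C:5](F)C=O`, which bears C5 and C6. Partner A carries a cyclopropyl group on C3, and its two ends are C7 and C8. Partner B carries a fluorine and a formyl group on C5, and C6 is a methylene end. C8-C5 and C7-C6 form. C2-C3 rises to a double bond, while C8-C2, C3-C7 and C5-C6 each drop to a single bond. The ring of the product has six atoms.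

How high should the barrier be? The forecaster reasoned that the aldehyde group would withdraw density from partner B and that the cyclopropyl group would enrich partner A as a mild donor. It expected the two partners to be matched in the normal sense. The forecaster assumed that the fluorine on C5 would stiffen that carbon and raise the barrier slightly. The forecaster judged that the barrier should sit close to the ordinary value for such a pair.

Which forming bond should be the shorter? The forecaster thought that C6 would carry the largest part of the acceptor orbital and that C7 would carry the largest part of the donor orbital. It expected these two atoms to lead, so C7-C6 should be clearly the shorter bond. The forecaster reasoned that C5 would be electronically less eager and that C8-C5 would stay noticeably longer.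

What should the saddle point look like as a whole? The forecaster judged that its geometry would lie about midway between reactant and product and that the transition state would be central.

The calculation now takes up these questions in turn. Unless the sentence names something else, read every energy as electronic energy at ωB97X-D/def2-SVP on geometries from B3LYP-D3(BJ)/def2-SVP in the gas phase and every barrier as measured from the separated molecules.

What do the frontier orbitals of the two molecules offer each other? Between them, the gap from the HOMO of partner A to the LUMO of partner B at B3LYP-D3(BJ)/def2-SVP, 3.9 eV, is smaller than the gap from the HOMO of partner B to the LUMO of partner A at B3LYP-D3(BJ)/def2-SVP, 6.9 eV.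

How does the energy divide at the saddle point? The 16.7 kcal/mol of electronic energy to distort partner A, the 9.6 kcal/mol of electronic energy to distort partner B and the electronic interaction energy of -18.8 kcal/mol between them add up to the barrier of 7.5 kcal/mol in electronic energy above the separated molecules at B3LYP-D3(BJ)/def2-SVP in the gas phase.

How high is the barrier across the methods? One set of structures, the saddle point and the minima on both sides as optimised at B3LYP-D3(BJ)/def2-SVP, gives a barrier in electronic energy above the separated molecules in the gas phase of 7.5 kcal/mol at B3LYP-D3(BJ)/def2-SVP, 6.9 kcal/mol at B3LYP-D3(BJ)/6-31G(d), 11.4 kcal/mol at B3LYP-D3(BJ)/def2-TZVP, 16.0 kcal/mol at ωB97X-D/def2-TZVP and 12.7 kcal/mol at ωB97X-D/def2-SVP. As for the height of the barrier, the blind forecast of 19.5 kcal/mol for the barrier in electronic energy above the separated molecules at ωB97X-D/def2-SVP//B3LYP-D3(BJ)/def2-SVP in the gas phase lies 6.8 kcal/mol over the calculated value.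

What does the whole step release or cost? Between the two ends, the calculation arrives at a reaction energy that comes to -55.3 kcal/mol between the separate, relaxed molecules of the two sides, in electronic energy at ωB97X-D/def2-SVP//B3LYP-D3(BJ)/def2-SVP in the gas phase.

What are the lengths of the forming bonds? The transition state on this path is exo, with the formyl C=O s-cis to the C5-C6 double bond, and its reacting atoms form a ring of six atoms. The saddle point has a single imaginary frequency of 446i cm-1. The optimised structure has a C7-C6 distance of 2.04 Å at the transition state. The forecast of 2.15 Å for C7-C6 is 0.11 Å longer than the calculated value and counts as a hit.

The other forming bond comes out with a C8-C5 distance of 2.62 Å. On this distance, the forecast of 2.45 Å for C8-C5 is 0.17 Å shorter than the calculated value.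

One question remains, the look of the saddle point as a whole. The bond orders are of Wiberg's kind, in the IAO basis and the charges are IAO charges, at B3LYP-D3(BJ)/def2-SVP. The drawn double bonds of the two partners stand at a bond order of 1.63 for C8-C2 at the transition state, a bond order of 1.40 for C3-C7 and a bond order of 1.40 for C5-C6. C7-C6 has made 48% of its change in bond order, and C8-C5 has made 18% of its change in bond order. The two forming bonds have made 33% of their change in bond order on average. Between the two molecules, partner A has given up 0.16 e of charge at the transition state, and partner B has taken up 0.16 e of charge at the transition state. The blind forecast that the transition state would be central does not hold: the saddle point is early. With the geometries unchanged, a better level, ωB97M-V/def2-TZVP, gives this step a barrier of 16.2 kcal/mol and a reaction energy of -49.2 kcal/mol.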